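Student: When this azide meets this alkyne, which alkyne carbon ends up on which nitrogen, and how high is the barrier each way?

Tutor: Let us begin with the two molecules as drawn, `Fc1cccc([N:9]=[N+:3]=[N-:8])c1` and `c1cc([C:4]#[CH:6])co1`, and look at what sits on the atoms that will react. The azide is a chain of three nitrogens. N9 carries the fluorophenyl ring, with the fluorine meta to N9; N3 in the middle bears the formal positive charge; N8 at the end bears the formal negative charge and carries no group at all. The alkyne also has two different ends. C4 carries the furan ring, bonded through a ring carbon, and C6 carries only a hydrogen.

Each end of the azide can therefore meet each end of the alkyne, and that gives a fork with two branches. On one branch, named substituted carbon at terminal nitrogen, the change is `Fc1cccc([N:9]=[N+:3]=[N-:8])c1.c1cc([C:4]#[CH:6])co1>>Fc1cccc(-[n:9]2[n:3][n:8][c:4](-c3ccoc3)[cH:6]2)c1`: N9-C6 forms and N8-C4 forms, and the product is `Fc1cccc(-n2cc(-c3ccoc3)nn2)c1`. On the other branch, named substituted carbon at substituted nitrogen, the change is `Fc1cccc([N:9]=[N+:3]=[N-:8])c1.c1cc([C:4]#[CH:6])co1>>Fc1cccc(-[n:9]2[n:3][n:8][cH:6][c:4]2-c2ccoc2)c1`: N9-C4 forms and N8-C6 forms, and the product is `Fc1cccc(-[n:9]2[n:3][n:8][cH:6][c:4]2-c2ccoc2)c1`. Both products hold the same kind of ring, five atoms with three nitrogens and two carbons. What differs is the placing of the two ring substituents. Where N9-C4 has formed, the furan ring and the fluorophenyl ring stand on neighbouring ring atoms. Where N9-C6 has formed, C6 stands between the atoms that bear them.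

What would one expect from the structures alone? The forecaster reasoned that the fluorine and the furan group should give no decisive push toward either orientation. The forecaster thought that the difference should come from the two rings instead. It argued that rings on neighbouring atoms would have to twist away from each other at the transition state. That twist should cost some conjugation and add repulsion. The forecaster expected that the substituted carbon at terminal nitrogen path would have the lower barrier. The forecaster judged that flat rings should trouble each other only mildly, and it guessed a figure for the gap between the barriers.

Unless something else is named, barriers are counted from the separated molecules and given in electronic energy, in the gas phase, at ωB97M-V/def2-TZVP//B3LYP-D3(BJ)/def2-SVP. On the order of the two paths, the blind forecast that the substituted carbon at terminal nitrogen path would have the lower barrier does not hold: the barrier in electronic energy above the separated molecules at ωB97M-V/def2-TZVP//B3LYP-D3(BJ)/def2-SVP in the gas phase on the substituted carbon at substituted nitrogen path, 19.1 kcal/mol, is lower than that on the substituted carbon at terminal nitrogen path, 20.5 kcal/mol. The blind forecast of 1.5 kcal/mol for the gap by which the substituted carbon at terminal nitrogen path would lie below the other, both barriers taken in electronic energy above the separated molecules at ωB97M-V/def2-TZVP//B3LYP-D3(BJ)/def2-SVP in the gas phase, came out 2.9 kcal/mol too large.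

Now the fork as a whole. In the calculation, the barrier in electronic energy above the separated molecules at ωB97M-V/def2-TZVP//B3LYP-D3(BJ)/def2-SVP in the gas phase of the substituted carbon at terminal nitrogen path lies 1.4 kcal/mol above that of the substituted carbon at substituted nitrogen path. The substituted carbon at substituted nitrogen path is favoured over the substituted carbon at terminal nitrogen path, of the paths computed. For the two products, the reaction energy in electronic energy between the separate, relaxed molecules of the two sides at ωB97M-V/def2-TZVP//B3LYP-D3(BJ)/def2-SVP in the gas phase on the substituted carbon at substituted nitrogen path, -70.6 kcal/mol, and that on the substituted carbon at terminal nitrogen path, -71.5 kcal/mol, are about the same.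

Next come the two transition states. By bond order is meant the Wiberg bond order in the IAO basis, at B3LYP-D3(BJ)/def2-SVP. Now let us ask how far the new bonds have come on each branch. Take the branch that makes N9-C6 and N8-C4: N9-C6 has made 22% of its change in bond order at the transition state of the substituted carbon at terminal nitrogen path, and N8-C4 has made 22% of its change in bond order. N8-C4 and N9-C6 are about equally far along at the transition state of the substituted carbon at terminal nitrogen path. That transition state has a synchronicity of 0.99 at the transition state of the substituted carbon at terminal nitrogen path.

Now the other branch, where the reacting atoms form a ring of five atoms at the transition state. There, N9-C4 has made 17% of its change in bond order at the transition state of the substituted carbon at substituted nitrogen path, and N8-C6 has made 27% of its change in bond order. This transition state has a synchronicity of 0.78 at the transition state of the substituted carbon at substituted nitrogen path.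

Setting the branches side by side, the mean share of their change in bond order that the two forming bonds have made at the transition state of the substituted carbon at substituted nitrogen path, 22%, and that at the transition state of the substituted carbon at terminal nitrogen path, 22%, are about the same. The synchronicity at the transition state of the substituted carbon at substituted nitrogen path, 0.78, is smaller than that at the transition state of the substituted carbon at terminal nitrogen path, 0.99. The transition state is early in both paths. Finally, the barrier in electronic energy above the separated molecules at B3LYP-D3(BJ)/def2-SVP in the gas phase on the substituted carbon at terminal nitrogen path, 14.7 kcal/mol, is higher than that on the substituted carbon at substituted nitrogen path, 12.8 kcal/mol.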